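Start with what sits on the reacting atoms in `CC(C)[N@H+:3]([O-:5])[CH3:1]>>CC(C)[NH:3][O:5][CH3:1]`. A carbon-oxygen bond forms and a carbon-nitrogen bond breaks: this step and the other members of its class, steps that start from one molecule, taken from a public data set and computed anew, share this pattern of bonds. The class takes in which changing bonds share an atom and leaves out all else in a structure; in size the members go up to 10 non-hydrogen atoms.

Now look with me at the reactant, a single molecule built around the nitrogen N3. What do you find on N3? Four groups: the methyl carbon C1, the oxygen O5, a hydrogen and an isopropyl group, whose central carbon is the one bonded to N3. As drawn, N3 carries a formal positive charge. And O5? It is bonded to N3 and to nothing else, and it carries a formal negative charge, so you have two opposite charges on neighbouring atoms and a molecule that is neutral overall. C1 has three hydrogens, and N3 is its one partner among the heavier atoms.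

Which atom do the two changing bonds share? You can read it off the labels: C1. C1-N3 breaks and C1-O5 forms, so the methyl group passes from N3 to O5. What is new in the product? The new C1-O5 bond makes O5 a neutral oxygen bearing C1 and N3, while N3 is a neutral nitrogen bearing O5, its hydrogen and the isopropyl group.

The two barriers told here count from the minimum at the reactant end of the path; in this class one molecule passes through the saddle point; all at B3LYP-D3(BJ)/def2-SVP in the gas phase, the geometries and harmonic frequencies too. At absolute zero the vibrations still hold energy, the zero-point energy; its change up to the saddle point corrects the electronic barrier. This step's barrier is 61.2 kcal/mol in electronic energy and 58.8 kcal/mol with zero-point energy: a correction of -2.4 kcal/mol. 137 steps counted for the class: a median correction of -2.1 kcal/mol, four in five between -2.7 kcal/mol and -0.9 kcal/mol; this step's correction lies inside that range. To estimate a further step of this class, take 2.1 kcal/mol off its electronic barrier and expect to be within 1.2 kcal/mol, as for at least four in five counted steps. Here: 59.1 kcal/mol with the median correction, 58.8 kcal/mol by the calculation: 0.3 kcal/mol apart, inside the margin.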